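`C(C)(C)([C@@H](Cc1ccc(nc1)OCCc1nc(oc1C)-c1ccccc1)[C:1]([O-:2])=O)C.[CH3:3][Cl:5]`

C1 is a carboxylate carbon, O2 carries the negative charge, and C3 is a methyl carbon bearing Cl5: `C(C)(C)([C@@H](Cc1ccc(nc1)OCCc1nc(oc1C)-c1ccccc1)[C:1]([O-:2])=O)C.[CH3:3][Cl:5]>>c1cccc(-c2nc(c(o2)C)CCOc2ncc(C[C@H](C(C)(C)C)[C:1](=O)[O:2][CH3:3])cc2)c1.[Cl-:5]`. I look at the neighbours. The carbon next to C1 is a stereocentre. It bears a tert-butyl group and a methylene group that links to a pyridine ring. C3 bears three hydrogens and Cl5. On the right, C3 sits on O2 as the methyl group of an ester, and Cl5 stands alone as chloride.

In kind, the step is a displacement of halide from an alkyl halide by a carboxylate.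

Now I list the bonds. O2-C3 forms. C3-Cl5 breaks. I will track those two. O2 also sits on C1. I keep C1-O2 in mind too.

Three questions come next. How are O2, C3 and Cl5 lined up at the transition state? How long are the two bonds there? Which partner gives up charge?

I take the line-up. The transition state has an angle O2-C3-Cl5 of 175° at the transition state. Then the lengths. The saddle point shows lengths of 2.00 Å for O2-C3 and 2.25 Å for C3-Cl5 in the transition structure. I put two reference lengths beside them: C3-Cl5 measuring 1.81 Å in the path's first minimum, and O2-C3 measuring 1.44 Å in the path's last minimum.

Lengths are one measure, and I want a second one. For that measure, bond orders (Wiberg) and charges stem from GFN2-xTB. At the saddle point I find a bond order of 0.36 for O2-C3 at the saddle and a bond order of 0.50 for C3-Cl5. C1-O2 is drawn as a single bond on both sides. The transition state has a bond order of 1.38 for C1-O2.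

I turn to the charge question. The substrate has given up charge at the transition state. In the same picture, the chloromethane has taken up charge at the transition state.

One question is left: how high is this step?

The neural network potential OrbMol v2 gave energies and geometries. I count energies this way: barriers start from the two partners' complex, in gas-phase electronic energy, if nothing else is said. The computation shows a barrier of 15.5 kcal/mol. The barrier comes from a single starting conformer. The potential mimics ωB97M-V with def2-TZVPD.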